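What could the forecaster see? Two structures, the bonds that change, the level of theory and the medium. What it could not see was any number from the calculation: no energy, no distance, no bond order.

Partner A is `O=[C:6]=[CH:1]Cl`, which bears C1 and C6, and partner B is `C[Si](C)(C)CC[CH:2]=[O:3]`, which bears C2 and O3. In partner A, C1 bears the chlorine and C6 is bonded to C1 and to an oxygen. In partner B, C2 is doubly bonded to O3, and a chain of two methylene groups leads from C2 to the trimethylsilyl group. The bonds C1-C2 and C6-O3 form, while C1-C6 drops to a single bond and C2-O3 drops to a single bond. The chlorine stays on C1 and the chain stays on C2. The product is drawn with a four-membered ring of three carbons and one oxygen.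

Which atoms should meet, and how closely? The forecaster reasoned that C6 would be the electrophilic site. It argued that the chlorine on C1 would pull electron density away and leave C6 still poorer in electrons. It thought that O3 would be the natural nucleophile through its lone pairs. It pictured C2 meeting C1 as the ring closed. The forecaster expected C6-O3 to be the short contact at the transition state and C1-C2 to be still long.

How high should the climb be? The forecaster reasoned that the uncatalysed reaction would not be fast. It argued that the perpendicular approach of the partners would give poor orbital overlap until the ring was quite closed. The forecaster inferred a barrier from this, counted from the complex of the two partners.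

And the look of the transition state? The forecaster reasoned that one bond would be advanced and the other still far from formed. It concluded that the transition state would be central.

What does the calculation find for the path itself? Along the path the bonds change in one stage. The saddle point on that path has a single imaginary frequency of 397i cm-1. Of the stretching of the two forming bonds in the imaginary mode, C6-O3 makes up 72%.

How long are the two contacts at that point? Between the two carbons, the optimised structure has C1-C2 measuring 2.36 Å at the transition state. The forecast of 2.30 Å for C1-C2 came out 0.06 Å too short, which counts as a hit. The other new bond is computed with C6-O3 measuring 1.75 Å. On this distance, the forecast of 1.85 Å for C6-O3 came out 0.10 Å too long, which counts as a hit. The closed ring has C1-C2 measuring 1.55 Å at the product end of the path and C6-O3 measuring 1.36 Å.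

Bond orders are Wiberg bond orders in the IAO basis and charges are IAO charges, at B3LYP-D3(BJ)/def2-SVP. How far have the bonds come at the saddle point? The two forming bonds carry a bond order of 0.25 for C1-C2 at the transition state and a bond order of 0.46 for C6-O3. Of the two reacting bonds drawn double in the partners, the computed structure shows a bond order of 1.37 for C1-C6 and a bond order of 1.42 for C2-O3. C1-C2 stands at 26% of its change in bond order, and C6-O3 stands at 43% of its change in bond order. On average the two forming bonds stand at 34% of their change in bond order. The blind forecast that the transition state would be central does not hold: the saddle point is early.

Which pair of frontier orbitals lies closest? The gap from the HOMO of partner A to the LUMO of partner B at B3LYP-D3(BJ)/def2-SVP, 5.9 eV, is larger than the gap from the HOMO of partner B to the LUMO of partner A at B3LYP-D3(BJ)/def2-SVP, 4.6 eV. The closer pair consists of the HOMO of partner B at -6.8 eV at B3LYP-D3(BJ)/def2-SVP and the LUMO of partner A at -2.2 eV at B3LYP-D3(BJ)/def2-SVP.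

How much charge has crossed between the partners at the saddle point? Partner B has given up 0.08 e of charge at the transition state, and partner A has taken up 0.08 e of charge at the transition state. For the chlorine-bearing carbon, the path runs from -0.37 e on C1 at the reactant end of the path to -0.34 e on C1 at the transition state. For the oxygen of partner B, the values run from -0.40 e on O3 at the reactant end of the path to -0.37 e on O3 at the transition state.

What does it cost to bring the partners into their shapes at the saddle point? What follows is electronic energy at ωB97M-V/def2-TZVP on geometries from B3LYP-D3(BJ)/def2-SVP in the gas phase wherever nothing else is named, with each barrier counted from the complex of the two partners. The electronic distortion energy of partner B at B3LYP-D3(BJ)/def2-SVP in the gas phase, 7.3 kcal/mol, is smaller than that of partner A, 19.5 kcal/mol. Set against this stands an electronic interaction energy of -15.3 kcal/mol between the two distorted partners at the transition state at B3LYP-D3(BJ)/def2-SVP in the gas phase. The 19.5 kcal/mol of electronic energy to distort partner A, the 7.3 kcal/mol of electronic energy to distort partner B and the electronic interaction energy of -15.3 kcal/mol between them add up to the barrier of 11.5 kcal/mol in electronic energy above the separated molecules at B3LYP-D3(BJ)/def2-SVP in the gas phase.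

How does the whole step stand, and how high is its barrier? The step closes with a reaction energy in electronic energy between the minima at the two ends of the path at ωB97M-V/def2-TZVP//B3LYP-D3(BJ)/def2-SVP in the gas phase that comes to -32.9 kcal/mol. For the climb itself the calculation gives a 22.7 kcal/mol barrier in electronic energy above the complex of the two partners at ωB97M-V/def2-TZVP//B3LYP-D3(BJ)/def2-SVP in the gas phase. The blind forecast of 29.0 kcal/mol for the barrier in electronic energy above the complex of the two partners at ωB97M-V/def2-TZVP//B3LYP-D3(BJ)/def2-SVP in the gas phase came out 6.3 kcal/mol too high.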